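Notes to self on one step, structures first: `O=C(C[C@@:8]1([Cl:6])[N:7]=[N:9]1)C(F)(F)F>>O=C(C[C:8][Cl:6])C(F)(F)F.[N:7]#[N:9]`. C8 carries a chlorine, Cl6, and a methylene group, and that methylene is joined to a ketone carbonyl bearing a trifluoromethyl group. C8, N7 and N9 make up a three-membered ring.

The step drawn here, read from left to right, is a loss of dinitrogen from a diazirine to a carbene.

Comparing the two sides, two bonds have to break: C8-N7 and C8-N9. No new bond appears between atoms that were apart. N7-N9 is drawn double on the left and triple on the right. C8 ends up bonded to Cl6 and the methylene carbon alone, and C8-Cl6 is drawn single on both sides.

Open questions. Do the two ring bonds stretch alike on the way to the saddle point? How far has each changed there? What is happening at N7-N9 and C8-Cl6 by then? What happens to the charge on C8? How high is the barrier, and where does the step end?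

Start with geometry. The optimised ring has C8-N7 at 1.45 Å at the reactant end of the path and C8-N9 at 1.45 Å. At the saddle point, C8-N7 at the transition state, 2.07 Å, is longer than C8-N9, 1.75 Å.

For how far the bonds have changed I need a scale: by bond order is meant the Wiberg bond order in the IAO basis, by charge the IAO charge, at B3LYP-D3(BJ)/def2-SVP. On that scale, the bond order of C8-N9 at the transition state, 0.65, is larger than that of C8-N7, 0.49. In terms of progress, C8-N7 has made 49% of its change in bond order at the transition state, and C8-N9 has made 33% of its change in bond order. The two breaking bonds have made 41% of their change in bond order on average, and the saddle point is central.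

Now the two bonds that stay. That same structure has N7-N9 with a bond order of 2.39 at the transition state and C8-Cl6 with a bond order of 1.18.

Next, the carbon that loses both ring bonds. Its numbers are C8 with a charge of 0.15 e at the reactant end of the path and C8 with a charge of -0.04 e at the transition state.

Does the motion across the saddle point involve both ring bonds? The structure has a single imaginary frequency of 488i cm-1, and of the stretching of the two breaking bonds in the imaginary mode, C8-N7 makes up 57%.

Does the path pause anywhere between the ring and the carbene? The path has a single stage.

Now the height of the step. Unless something else is named, an energy here is an electronic energy at ωB97M-V/def2-TZVP on geometries from B3LYP-D3(BJ)/def2-SVP in the gas phase, and a barrier is counted from the reactant at its lowest located minimum. The climb comes out as a 35.8 kcal/mol barrier in electronic energy above the reactant at its lowest located minimum at ωB97M-V/def2-TZVP//B3LYP-D3(BJ)/def2-SVP in the gas phase.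

And for the end of the step, the calculation has a reaction energy in electronic energy between the separate, relaxed molecules of the two sides at ωB97M-V/def2-TZVP//B3LYP-D3(BJ)/def2-SVP in the gas phase that comes to 8.8 kcal/mol.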